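`C/[CH:3]=[CH:7]/[CH2:8][CH2:2]/[CH:6]=[CH:5]/C(N)=O`

How does the exchange of the carbamoyl group on C5 for a cyclopropyl group change the barrier and the transition state of this sigmatropic shift?

In `C/[CH:3]=[CH:7]/[CH2:8][CH2:2]/[CH:6]=[CH:5]/C(N)=O`, the carbamoyl member, C5 carries the carbamoyl group and C3 a methyl group. In `C/[CH:3]=[CH:7]/[CH2:8][CH2:2]/[CH:6]=[CH:5]/C1CC1`, the cyclopropyl member, C5 carries the cyclopropyl group and C3 the same methyl group. The two dienes are otherwise identical. C3 and C5 are the two alkene ends that become bonded, and the varied group therefore stands on an atom that gains a bond. The new bond is C3-C5, and C8-C2 breaks. C7-C8 and C2-C6 rise to double bonds. C3-C7 and C6-C5 drop to single bonds. The six reacting atoms form a ring, a chair in both members.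

From the structures alone, the end carbons of the chair would carry radical-like character. A group that stabilizes such character on C5 should lower the barrier. The forecaster reasoned that the carbonyl of the carbamoyl group would conjugate directly with the developing centre at C5. The cyclopropyl group should stabilize such a centre more weakly through its bent ring bonds. It should also behave closer to a branched alkyl group. The forecaster concluded that the carbamoyl member would have the lower barrier. It judged how wide that gap would be.

Unless something else is named, an energy here is an electronic energy at ωB97M-V/def2-TZVP on geometries from B3LYP-D3(BJ)/def2-SVP in the gas phase, and a barrier is counted from the reactant at its lowest located minimum. The blind forecast that the carbamoyl member would have the lower barrier holds: the barrier in electronic energy above the reactant at its lowest located minimum at ωB97M-V/def2-TZVP//B3LYP-D3(BJ)/def2-SVP in the gas phase for the carbamoyl member, 38.4 kcal/mol, is lower than that for the cyclopropyl member, 41.5 kcal/mol. On the size of the difference, the blind forecast of 2.5 kcal/mol for the gap by which the carbamoyl member would lie below the other, both barriers taken in electronic energy above the reactant at its lowest located minimum at ωB97M-V/def2-TZVP//B3LYP-D3(BJ)/def2-SVP in the gas phase, came out 0.6 kcal/mol too small, which counts as a hit. Stated as the step from one group to the other on C5, the barrier in electronic energy above the reactant at its lowest located minimum at ωB97M-V/def2-TZVP//B3LYP-D3(BJ)/def2-SVP in the gas phase of the cyclopropyl member lies 3.1 kcal/mol above that of the carbamoyl member.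

Now the two transition states. The bond orders are of Wiberg's kind, in the IAO basis, at B3LYP-D3(BJ)/def2-SVP. The varied group stands on C5. The bonds to ask about are C3-C5, the new bond at that carbon, and then C8-C2, the bond that breaks. The two members are about the same in the mean share of their change in bond order that the two forming and breaking bonds have made, the share of its change in bond order that C3-C5 has made, the share of its change in bond order that C8-C2 has made and the synchronicity, all at the transition state. Along the reaction path, the transition state is central in both members.

The step ends at `C=C[C@H](C(N)=O)[C@@H](C)C=C` for the carbamoyl member and at `C=C[C@@H](C)[C@@H](C=C)C1CC1` for the cyclopropyl member. For these two end points, the reaction energy in electronic energy between the separate, relaxed molecules of the two sides at ωB97M-V/def2-TZVP//B3LYP-D3(BJ)/def2-SVP in the gas phase for the carbamoyl member, 3.6 kcal/mol, and that for the cyclopropyl member, 3.3 kcal/mol, are about the same.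

On the method that supplied the geometries, the barrier in electronic energy above the reactant at its lowest located minimum at B3LYP-D3(BJ)/def2-SVP in the gas phase for the carbamoyl member, 32.1 kcal/mol, is lower than that for the cyclopropyl member, 36.0 kcal/mol.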